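On the left of `C=C[C:6]([CH:3]=[CH2:1])=[O:5].C1C[CH:4]=[CH:8]1>>C=C[C:6]1=[CH:3][CH2:1][C@H:8]2CC[C@H:4]2[O:5]1`, C6 is a carbonyl carbon bearing two vinyl groups, while C4 and C8 are the alkene carbons of a four-membered ring, each bearing one hydrogen.

As drawn, from left to right, this step is a hetero-Diels-Alder reaction of a heterodiene with an alkene.

What is each molecule? The ketone `C=C[C:6](=[O:5])[CH:3]=[CH2:1]` is divinyl ketone, and its chain O5, C6, C3, C1 is the heterodiene, with C1 as the methylene end. Its partner `[CH:4]1=[CH:8]CC1` is cyclobutene, whose ring is completed by two methylene groups. The product `C=C[C:6]1=[CH:3][CH2:1][C@H:8]2CC[C@H:4]2[O:5]1` has two rings: a six-membered ring of O5, C6, C3, C1, C8 and C4, and a four-membered ring that shares C4 and C8 with it.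

Which bonds are new, and which are gone? Two bonds form, C1-C8 and O5-C4. No bond breaks as drawn. C8-C4 drops to a single bond, as do C6-O5 and C1-C3, and C3-C6 rises to a double bond.

What sits at the reacting atoms on the product side? C6 bears the remaining vinyl group, and O5 is a ring oxygen between C6 and C4. C1 is a ring methylene, C3 bears one hydrogen, and C4 and C8 are drawn as stereocentres, each with one hydrogen.

All energies are electronic energies in the gas phase; the geometries come from B3LYP-D3(BJ)/def2-SVP and stay the same at both levels; reaction energies are differences between the separate, relaxed molecules of the two sides.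

For this step the calculation gives a reaction energy of -31.7 kcal/mol at B3LYP/def2-SVP and of -38.9 kcal/mol at B3LYP-D3(BJ)/def2-SVP: the reaction energy shifts by -7.2 kcal/mol.

In this class, with 174 steps counted, shifts run from -8.8 kcal/mol to -5.6 kcal/mol in eight cases of ten, with a median of -6.8 kcal/mol; among those counted, this step lies inside that span.

As to a further step of the class, take 6.8 kcal/mol off the value at B3LYP/def2-SVP, and the result estimates its reaction energy at B3LYP-D3(BJ)/def2-SVP; the margin is 2.0 kcal/mol, as far as that span reaches from the median; such a margin covers the move from one level to the other and says nothing of the error left at the second.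

This step by the rule: -31.7 kcal/mol less 6.8 kcal/mol comes to -38.5 kcal/mol, against -38.9 kcal/mol at B3LYP-D3(BJ)/def2-SVP; 0.4 kcal/mol apart, inside the margin.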